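`C[c:6]1nc[cH:7][n:3][n:8]1.c1ccc([C:5]#[CH:9])nc1`

Two carbon-carbon bonds have to be made, C6-C5 and C7-C9, and two ring bonds have to be broken, C6-N8 and N3-C7, in this reaction: `C[c:6]1nc[cH:7][n:3][n:8]1.c1ccc([C:5]#[CH:9])nc1>>C[c:6]1nc[cH:7][cH:9][c:5]1-c1ccccn1.[N:3]#[N:8]`. As drawn, from left to right, this step is a Diels-Alder reaction of a triazine or pyridazine with an alkyne in which dinitrogen leaves in the same kinetic step. From the saddle point the path followed at this level leads down to the aromatic ring and dinitrogen and passes the bicyclic adduct's geometry without stopping at a minimum. One starting material, `C[c:6]1nc[cH:7][n:3][n:8]1`, is a six-membered ring of three nitrogens and three carbons. N3 and N8 are bonded to each other. C6 is bonded to N8, carries a methyl group and has the third ring nitrogen, which bears no label, as its other ring neighbour. C7 is bonded to N3, carries one hydrogen and is joined to the remaining ring carbon, which also carries one hydrogen. C6 and C7 stand opposite each other in the ring. The other starting material, `[CH:9]#[C:5]c1ccccn1`, is a terminal alkyne on a pyridine ring. C5 is the alkyne carbon joined to the pyridine carbon next to the ring nitrogen, C9 is the alkyne carbon that carries a hydrogen, and C5-C9 is the triple bond. What is new in `C[c:6]1nc[cH:7][cH:9][c:5]1-c1ccccn1` is a second pyridine ring, closed through C6-C5 and C7-C9, and its nitrogen is the unlabelled one of the triazine. In that ring C6 with its methyl group is bonded to C5 with its pyridyl group, and C7 and C9 each bear one hydrogen. N3 and N8 leave as `N#N`, joined by a triple bond. Gas phase, electronic energies, barriers from the separated molecules; the geometries come from B3LYP-D3(BJ)/def2-SVP. -0.2 kcal/mol: by so much this step's barrier moves from M06-2X/def2-TZVP, 23.4 kcal/mol, to ωB97M-V/def2-TZVP, 23.2 kcal/mol. In its class 296 steps are computed alike, median move -0.5 kcal/mol; between -1.0 kcal/mol and -0.1 kcal/mol fall eight of ten moves: this step lies inside that span. A small median move, -0.5 kcal/mol: the allowance is what to mind; for a next step of this class computed alike, add the class's median to its barrier at M06-2X/def2-TZVP and allow 0.5 kcal/mol either way for the barrier at ωB97M-V/def2-TZVP: no fewer than eight of ten counted steps lay within the allowance. This step's own barriers, 23.4 kcal/mol at M06-2X/def2-TZVP and 23.2 kcal/mol at ωB97M-V/def2-TZVP, differ by 0.2 kcal/mol; with the median added the sum reads 22.9 kcal/mol and misses by 0.3 kcal/mol: within the allowance; for this one step adding the median widens the miss. This step belongs to the 296 steps counted.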